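Study notes on one ring closure. The forecaster could see the structures and the bonds that change, along with the level and the medium, but it could see no number of the calculation.

The step as drawn: `c1ccc([C:5]#[N+:3][CH2-:9])cc1.c1coc([C:6]#[CH:8])n1>>c1ccc([C:5]2=[N:3][CH2:9][CH:8]=[C:6]2c2ncco2)cc1`

As drawn, from left to right, this step is a 1,3-dipolar cycloaddition of a nitrile ylide to an alkyne.

Partner A is `[CH2-:9][N+:3]#[C:5]c1ccccc1`, which bears N3, C5 and C9, and partner B is `[CH:8]#[C:6]c1ncco1`, which bears C6 and C8.

Reading the drawing atom by atom helps before anything else. In partner A, C5 carries the phenyl ring and is triple-bonded to N3, which bears the formal positive charge. N3 is also bonded to C9, the methylene end, which bears the formal negative charge. In partner B, C6 carries the oxazole ring and is triple-bonded to C8, the terminal carbon. The bonds that form are C5-C6 and C9-C8. In the product C5 is double-bonded to N3, C6 is double-bonded to C8, and C9 is a methylene carbon bonded to N3 and C8. The product as drawn has a new five-membered ring with one nitrogen in it.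

The forecaster reasoned that the negative charge was concentrated on C9, which would make that end the nucleophile, but this was probably a mistake, as the nucleophilic end of such a nitrile ylide is usually the nitrile carbon, C5. Having taken C9 for the nucleophile, it reasoned that C5 would be the less reactive end, with the phenyl ring stabilising it. The forecaster thought the oxazole ring would polarise the triple bond and leave C8 as the electrophilic site. From that pairing it expected the attack of C9 on C8 to shape the transition state. C9-C8 should therefore be the shorter of the two distances, and C5-C6 should be noticeably stretched. The forecaster assumed an electron-rich dipole and a mildly activated alkyne, and it expected the bending of the linear ylide to cost something on the way up. The forecaster concluded that both forming bonds would still be far from their final lengths, so the transition state should be early.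

Now the calculation. The optimised transition state has a single imaginary frequency of 316i cm-1, and along the path the bonds change in one stage.

At the methylene end the optimised structure has a C9-C8 distance of 2.44 Å at the transition state. The forecast of 2.22 Å for C9-C8 was 0.22 Å too short.

The other new bond comes next, with a C5-C6 distance of 2.54 Å. The forecast of 2.60 Å for C5-C6 was 0.06 Å too long, which counts as a hit.

Two distances give the scale: a C5-C6 distance of 1.50 Å at the product end of the path and a C9-C8 distance of 1.49 Å. The motion across the saddle point comes in its own shares: C9-C8 makes up 77% of the stretching of the two forming bonds in the imaginary mode, while C5-C6 makes up 23% of the stretching of the two forming bonds in the imaginary mode.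

Next the bond orders; by bond order is meant the Wiberg bond order in the IAO basis, by charge the IAO charge, at B3LYP-D3(BJ)/def2-SVP. The new bonds stand at C5-C6 with a bond order of 0.15 at the transition state and C9-C8 with a bond order of 0.22. Within the partners themselves the same structure has C6-C8 with a bond order of 2.59 and C9-N3 with a bond order of 1.44. As for progress, C5-C6 has made 14% of its change in bond order, and C9-C8 has made 21% of its change in bond order. On average the two forming bonds stand at 18% of their change in bond order, and the two bonds have a synchronicity of 0.80 at the transition state. On the look of the saddle point, the blind forecast that the transition state would be early holds: the transition state is early.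

Turning to the energies, the level is ωB97X-D/def2-TZVP//B3LYP-D3(BJ)/def2-SVP in the gas phase and the energies are given in electronic energy, unless something else is named; a barrier is counted from the separated molecules.

The orbitals come before the heights: the gap from the HOMO of partner A to the LUMO of partner B at B3LYP-D3(BJ)/def2-SVP, 4.1 eV, is smaller than the gap from the HOMO of partner B to the LUMO of partner A at B3LYP-D3(BJ)/def2-SVP, 5.2 eV.

Reshaping the partners has its price, and the electronic distortion energy of partner B at B3LYP-D3(BJ)/def2-SVP in the gas phase, 5.5 kcal/mol, is smaller than that of partner A, 9.4 kcal/mol.

On the other side of the ledger stands an electronic interaction energy of -14.1 kcal/mol between the two distorted partners at the transition state at B3LYP-D3(BJ)/def2-SVP in the gas phase.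

For the step as a whole the calculation gives a -95.9 kcal/mol reaction energy in electronic energy between the separate, relaxed molecules of the two sides at ωB97X-D/def2-TZVP//B3LYP-D3(BJ)/def2-SVP in the gas phase.

The climb itself is a barrier in electronic energy above the separated molecules at ωB97X-D/def2-TZVP//B3LYP-D3(BJ)/def2-SVP in the gas phase that comes to 4.8 kcal/mol. The blind forecast of 9.0 kcal/mol for the barrier in electronic energy above the separated molecules at ωB97X-D/def2-TZVP//B3LYP-D3(BJ)/def2-SVP in the gas phase was 4.2 kcal/mol too high.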